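Let us put the step on the board: `C/[N:2]=[CH:6]/[CH:3]=[CH:1]\[O:9][C:4](=O)c1cccc(Cl)c1>>C[N:2](/[CH:6]=[CH:3]\[CH:1]=[O:9])[C:4](=O)c1cccc(Cl)c1`. N2 carries a methyl group and a double bond to C6. C4 is a carbonyl carbon bearing a meta-chlorophenyl ring, and its single-bonded oxygen is O9. O9 sits on C1, and the chain through C3 and C6 links C1 back to N2. Reading across the arrow, we see N2-C4 form and O9-C4 break. C6-C3 rises to a double bond, and so does C1-O9. N2-C6 drops to a single bond, and so does C3-C1.

The step drawn here, read from left to right, is a 1,5-shift of an acyl group from oxygen to nitrogen.

What would we have guessed from the drawing alone? The forecaster judged that N2 was only a moderate nucleophile and that bringing its lone pair onto C4 would need some distortion. The forecaster reasoned that the chlorinated ring would make C4 somewhat more electrophilic and would ease the barrier slightly. The forecaster argued that the new amide would stabilise the product considerably more than the ester stabilised the reactant. It reasoned that the aldehyde carbonyl, conjugated with the nitrogen through the chain, would add further stabilisation. The forecaster expected a clearly downhill step.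

How high is the climb? What follows is electronic energy at ωB97M-V/def2-TZVP on geometries from B3LYP-D3(BJ)/def2-SVP in the gas phase wherever nothing else is named, with each barrier counted from the reactant at its lowest located minimum. The calculation finds a barrier of 13.7 kcal/mol in electronic energy above the reactant at its lowest located minimum at ωB97M-V/def2-TZVP//B3LYP-D3(BJ)/def2-SVP in the gas phase. The blind forecast of 27.0 kcal/mol for the barrier in electronic energy above the reactant at its lowest located minimum at ωB97M-V/def2-TZVP//B3LYP-D3(BJ)/def2-SVP in the gas phase was 13.3 kcal/mol too high.

Now we hold the geometries fixed and change only the way the energy is evaluated. The barrier in electronic energy above the reactant at its lowest located minimum in the gas phase, always with the saddle point and the minima on both sides as optimised at B3LYP-D3(BJ)/def2-SVP, comes to 12.1 kcal/mol at B3LYP-D3(BJ)/def2-SVP, 13.4 kcal/mol at B3LYP-D3(BJ)/6-31G(d), 15.0 kcal/mol at M06-2X/def2-TZVP, 14.5 kcal/mol at ωB97X-D/def2-TZVP and 13.7 kcal/mol at ωB97M-V/def2-TZVP. We can set each of these against the level that made the geometries. To begin with, in electronic energy in the gas phase, the change from B3LYP-D3(BJ)/def2-SVP to B3LYP-D3(BJ)/6-31G(d)//B3LYP-D3(BJ)/def2-SVP raises the barrier, counted from the reactant at its lowest located minimum, by 1.3 kcal/mol. Next, in electronic energy in the gas phase, the change from B3LYP-D3(BJ)/def2-SVP to ωB97X-D/def2-TZVP//B3LYP-D3(BJ)/def2-SVP raises the barrier, counted from the reactant at its lowest located minimum, by 2.4 kcal/mol. Likewise, in electronic energy in the gas phase, the change from B3LYP-D3(BJ)/def2-SVP to M06-2X/def2-TZVP//B3LYP-D3(BJ)/def2-SVP raises the barrier, counted from the reactant at its lowest located minimum, by 2.9 kcal/mol.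

Where does the step lead? The path ends with a -4.1 kcal/mol reaction energy in electronic energy between the minima at the two ends of the path at ωB97M-V/def2-TZVP//B3LYP-D3(BJ)/def2-SVP in the gas phase. We also note a -5.6 kcal/mol reaction energy in electronic energy between the minima at the two ends of the path at B3LYP-D3(BJ)/def2-SVP in the gas phase. Our board also carries a -3.5 kcal/mol reaction energy in electronic energy between the separate, relaxed molecules of the two sides at ωB97M-V/def2-TZVP//B3LYP-D3(BJ)/def2-SVP in the gas phase. The blind forecast of -12.0 kcal/mol for the reaction energy in electronic energy between the separate, relaxed molecules of the two sides at ωB97M-V/def2-TZVP//B3LYP-D3(BJ)/def2-SVP in the gas phase was 8.5 kcal/mol too low.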